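Two bonds have to be made in `CC[C:7]#[N+:3][N-:6]c1ccccc1.CO[C:4]#[CH:1]>>CC[c:7]1[n:3][n:6](-c2ccccc2)[cH:1][c:4]1OC`: C7-C4, which joins the carbon bearing the ethyl group to the carbon bearing the methoxy group, and N6-C1, which joins the nitrogen bearing the phenyl ring to the alkyne carbon that carries hydrogen. Nothing has to be broken outright: C7-N3 and C4-C1 are drawn as triple bonds on the left and as ring bonds on the right. The left side also carries a formal positive charge on N3 and a formal negative charge on N6, and the right side carries neither. C7, N3, N6, C1 and C4 make up a five-membered ring in the product, so both ends of the chain C7, N3, N6 find a partner among the two alkyne carbons. The step drawn here, read from left to right, is a 1,3-dipolar cycloaddition of a nitrile imine to an alkyne.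

The saddle point of this step was located at B3LYP-D3(BJ)/def2-SVP, and the minima on both sides were optimised there as well. Both M06-2X/6-311+G(d,p) and ωB97M-V/def2-TZVP enter as single points on those geometries. How high is the barrier at each of these levels? How far apart do the numbers stand, for this one saddle point? As the convention for what comes, the level is B3LYP-D3(BJ)/def2-SVP in the gas phase, the energies are given in electronic energy and a barrier is counted from the separated molecules, unless something else is named.

Start with the shifts, taking the two single-point levels in the order just named. With B3LYP-D3(BJ)/def2-SVP as the reference, M06-2X/6-311+G(d,p)//B3LYP-D3(BJ)/def2-SVP gives a barrier, counted from the separated molecules, that is 3.2 kcal/mol higher, in electronic energy in the gas phase. For the second of them, with B3LYP-D3(BJ)/def2-SVP as the reference, ωB97M-V/def2-TZVP//B3LYP-D3(BJ)/def2-SVP gives a barrier, counted from the separated molecules, that is 3.5 kcal/mol higher, in electronic energy in the gas phase. As for the barriers themselves, in the same order of levels and headed by the geometry's own, one set of structures, the saddle point and the minima on both sides as optimised at B3LYP-D3(BJ)/def2-SVP, gives a barrier in electronic energy above the separated molecules in the gas phase of 3.6 kcal/mol at B3LYP-D3(BJ)/def2-SVP, 6.8 kcal/mol at M06-2X/6-311+G(d,p) and 7.1 kcal/mol at ωB97M-V/def2-TZVP.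

The other end of the step is the product, the five-membered ring with its ethyl, methoxy and phenyl groups in place. What energy separates it from the two starting molecules? The geometry's own level yields a reaction energy that comes to -111.3 kcal/mol in electronic energy between the separate, relaxed molecules of the two sides at B3LYP-D3(BJ)/def2-SVP in the gas phase. The first single-point level returns a reaction energy that comes to -109.7 kcal/mol in electronic energy between the separate, relaxed molecules of the two sides at M06-2X/6-311+G(d,p)//B3LYP-D3(BJ)/def2-SVP in the gas phase. The second returns a reaction energy that comes to -113.2 kcal/mol in electronic energy between the separate, relaxed molecules of the two sides at ωB97M-V/def2-TZVP//B3LYP-D3(BJ)/def2-SVP in the gas phase.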